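`C/[CH:6]=[CH:5]/[CH2:7][O:1]/[CH:8]=[CH:9]/C(=O)C(F)(F)F`

Six atoms carry every change in this step: O1, C8, C9, C6, C5 and C7. In the reactant `C/[CH:6]=[CH:5]/[CH2:7][O:1]/[CH:8]=[CH:9]/C(=O)C(F)(F)F` they lie along an open chain that runs from the crotyl end at C6 through C5, C7 and O1 to C8 and C9. C9 bears the trifluoroacetyl group and C6 bears a methyl group.

Which bonds must change to reach `C[C@@H:6]([CH:5]=[CH2:7])[C@@H:9](C(=O)C(F)(F)F)[CH:8]=[O:1]`? C9-C6 forms and O1-C7 breaks. Around them the drawn double bonds change places. C8-O1 rises to a double bond, and so the aldehyde appears. C7-C5 rises to a double bond and gives the vinyl group. C9-C8 drops to a single bond, and C5-C6 drops to a single bond. C6 and C9 both end as stereocentres.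

What shape does the saddle point take? There the reacting atoms form a ring of six atoms in a chair, with the trifluoroacetyl carbonyl group s-cis to the C8-C9 bond. This structure and the minima on either side of it were optimised at B3LYP-D3(BJ)/def2-SVP in the gas phase; every other level named below is a single point on those geometries.

How high is the barrier, and how does its value depend on the level that evaluates it? A convention comes before any answer: what follows is electronic energy at B3LYP-D3(BJ)/def2-SVP in the gas phase wherever nothing else is named, with each barrier counted from the reactant at its lowest located minimum.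

What does going to the smaller Pople basis with the same method do? Here in electronic energy in the gas phase, the change from B3LYP-D3(BJ)/def2-SVP to B3LYP-D3(BJ)/6-31G(d)//B3LYP-D3(BJ)/def2-SVP lowers the barrier, counted from the reactant at its lowest located minimum, by 1.4 kcal/mol.

And with the dispersion term left off in that basis? In the calculation, in electronic energy in the gas phase, the change from B3LYP-D3(BJ)/def2-SVP to B3LYP/6-31G(d)//B3LYP-D3(BJ)/def2-SVP raises the barrier, counted from the reactant at its lowest located minimum, by 4.1 kcal/mol.

What follows for the third level in that basis? For it, in electronic energy in the gas phase, the change from B3LYP-D3(BJ)/def2-SVP to M06-2X/6-31G(d)//B3LYP-D3(BJ)/def2-SVP raises the barrier, counted from the reactant at its lowest located minimum, by 7.8 kcal/mol.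

Two levels with a triple-zeta basis remain. For one of them, in electronic energy in the gas phase, the change from B3LYP-D3(BJ)/def2-SVP to PBE0-D3(BJ)/def2-TZVP//B3LYP-D3(BJ)/def2-SVP raises the barrier, counted from the reactant at its lowest located minimum, by 3.9 kcal/mol. For the other, in electronic energy in the gas phase, the change from B3LYP-D3(BJ)/def2-SVP to ωB97M-V/def2-TZVP//B3LYP-D3(BJ)/def2-SVP raises the barrier, counted from the reactant at its lowest located minimum, by 6.8 kcal/mol.

Which barriers stand behind these shifts? The geometry's own level yields a 27.0 kcal/mol barrier in electronic energy above the reactant at its lowest located minimum at B3LYP-D3(BJ)/def2-SVP in the gas phase. The same order of levels then brings a 25.5 kcal/mol barrier in electronic energy above the reactant at its lowest located minimum at B3LYP-D3(BJ)/6-31G(d)//B3LYP-D3(BJ)/def2-SVP in the gas phase. Next comes a 31.1 kcal/mol barrier in electronic energy above the reactant at its lowest located minimum at B3LYP/6-31G(d)//B3LYP-D3(BJ)/def2-SVP in the gas phase. The third single point has a 34.8 kcal/mol barrier in electronic energy above the reactant at its lowest located minimum at M06-2X/6-31G(d)//B3LYP-D3(BJ)/def2-SVP in the gas phase. The two remaining single points supply a 30.8 kcal/mol barrier in electronic energy above the reactant at its lowest located minimum at PBE0-D3(BJ)/def2-TZVP//B3LYP-D3(BJ)/def2-SVP in the gas phase and a 33.8 kcal/mol barrier in electronic energy above the reactant at its lowest located minimum at ωB97M-V/def2-TZVP//B3LYP-D3(BJ)/def2-SVP in the gas phase.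

Where does the product lie relative to the reactant? The optimisation level has a reaction energy in electronic energy between the separate, relaxed molecules of the two sides at B3LYP-D3(BJ)/def2-SVP in the gas phase that comes to -4.0 kcal/mol. The computed values continue with a reaction energy in electronic energy between the separate, relaxed molecules of the two sides at B3LYP-D3(BJ)/6-31G(d)//B3LYP-D3(BJ)/def2-SVP in the gas phase that comes to -4.5 kcal/mol. Then comes a reaction energy in electronic energy between the separate, relaxed molecules of the two sides at B3LYP/6-31G(d)//B3LYP-D3(BJ)/def2-SVP in the gas phase that comes to -0.3 kcal/mol. The next single point has a reaction energy in electronic energy between the separate, relaxed molecules of the two sides at M06-2X/6-31G(d)//B3LYP-D3(BJ)/def2-SVP in the gas phase that comes to -4.6 kcal/mol. The series ends with a reaction energy in electronic energy between the separate, relaxed molecules of the two sides at PBE0-D3(BJ)/def2-TZVP//B3LYP-D3(BJ)/def2-SVP in the gas phase that comes to -3.9 kcal/mol and a reaction energy in electronic energy between the separate, relaxed molecules of the two sides at ωB97M-V/def2-TZVP//B3LYP-D3(BJ)/def2-SVP in the gas phase that comes to -6.4 kcal/mol.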